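What sits on or next to the reacting atoms in `CC(=O)O/[CH:3]=[CH:8]/[C:1](C)=[CH2:4].O=C[CH:2]=[CH2:7]>>CC(=O)O[C@H:3]1[CH:8]=[C:1](C)[CH2:4][C@@H:2](C=O)[CH2:7]1`? C3 carries the acetoxy oxygen, C1 carries a methyl group, and C2 carries the formyl group. C4 and C7 are methylene ends. Which bonds must change? C4-C2 and C3-C7 form and close a six-membered ring. C8-C3, C4-C1 and C2-C7 each drop to a single bond, and C1-C8 rises to a double bond. The step drawn here, read from left to right, is a Diels-Alder reaction.

What could be said before any calculation? The forecaster reasoned that the acetoxy oxygen and the methyl group would both pile electron density onto C4. It reasoned that the aldehyde would make C7 the electron-poor site for a nucleophilic diene end to attack. The forecaster concluded that pairing C4 with C2 and C3 with C7 would run against that electronic preference, so that charge-transfer help for the barrier should be only partly available. For the energy of the whole step, the forecaster reasoned that trading two pi bonds for two sigma bonds in a six-membered ring should make the step exothermic. It thought the lost conjugation of the ester oxygen with the diene and of the enal with its carbonyl would trim that a bit.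

Any energy first needs a convention: the level is ωB97M-V/def2-TZVP//B3LYP-D3(BJ)/def2-SVP in the gas phase, the energies are given in electronic energy and a barrier is counted from the separated molecules, unless something else is named. How high is the saddle point on those terms? The calculation finds a 15.7 kcal/mol barrier at ωB97M-V/def2-TZVP//B3LYP-D3(BJ)/def2-SVP in the gas phase, in electronic energy, above the separated molecules. The blind forecast of 20.0 kcal/mol for the barrier in electronic energy above the separated molecules at ωB97M-V/def2-TZVP//B3LYP-D3(BJ)/def2-SVP in the gas phase came out 4.3 kcal/mol too high.

But which number deserves the name of the barrier? What does vibration do to that figure? Next comes a 17.5 kcal/mol barrier at ωB97M-V/def2-TZVP//B3LYP-D3(BJ)/def2-SVP in the gas phase, in electronic energy with zero-point energy, above the separated molecules. Do thermal terms alter the answer? The same saddle point then shows a 16.7 kcal/mol barrier at ωB97M-V/def2-TZVP//B3LYP-D3(BJ)/def2-SVP in the gas phase, in enthalpy, above the separated molecules. And the free energy? The computed value is a 30.9 kcal/mol barrier at ωB97M-V/def2-TZVP//B3LYP-D3(BJ)/def2-SVP in the gas phase, in free energy (harmonic, 1 atm), above the separated molecules. Does the handling of the low modes matter? That choice brings a 31.2 kcal/mol barrier at ωB97M-V/def2-TZVP//B3LYP-D3(BJ)/def2-SVP in the gas phase, in free energy (low modes after Grimme, 1 atm), above the separated molecules.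

One choice remains to be examined. The standard state of a free energy for dissolved molecules is the fixed molar concentration at which each species is counted, in place of a fixed gas pressure. On that footing the saddle point stands at a 29.0 kcal/mol barrier at ωB97M-V/def2-TZVP//B3LYP-D3(BJ)/def2-SVP in the gas phase, in free energy (harmonic, 1 M), above the separated molecules. Its counterpart is a 29.3 kcal/mol barrier at ωB97M-V/def2-TZVP//B3LYP-D3(BJ)/def2-SVP in the gas phase, in free energy (low modes after Grimme, 1 M), above the separated molecules.

Where does the step lead? The path gives a -41.2 kcal/mol reaction energy at ωB97M-V/def2-TZVP//B3LYP-D3(BJ)/def2-SVP in the gas phase, in electronic energy, between the minima at the two ends of the path. The geometry level gives a -36.5 kcal/mol reaction energy at B3LYP-D3(BJ)/def2-SVP in the gas phase, in electronic energy, between the minima at the two ends of the path. The free molecules give a -47.3 kcal/mol reaction energy at ωB97M-V/def2-TZVP//B3LYP-D3(BJ)/def2-SVP in the gas phase, in electronic energy, between the separate, relaxed molecules of the two sides. The blind forecast of -36.0 kcal/mol for the reaction energy in electronic energy between the separate, relaxed molecules of the two sides at ωB97M-V/def2-TZVP//B3LYP-D3(BJ)/def2-SVP in the gas phase came out 11.3 kcal/mol too high.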